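The reacting atoms of `C[C:4](=O)[NH:5][CH:3](ON)[CH:1](C)C>>C[C:4](=O)[CH:1](C)C.[H]/[N:5]=[CH:3]/ON` carry, as drawn, a methyl group and a carbonyl oxygen on C4, a hydrogen on N5, a hydrogen and an aminooxy group on C3, and a hydrogen and two methyl groups on C1. The steps of one class all share one pattern of changing bonds between the same elements; in this step a carbon-carbon bond forms, a carbon-carbon bond breaks, a carbon-nitrogen bond breaks and a carbon-nitrogen single bond becomes a double bond; the members are steps that start from one molecule, taken from two public data sets and computed anew. Of a structure only the changing bonds, and which of them have an atom in common, decide on membership; 10 non-hydrogen atoms is the largest member's size. The reactant is an open-chain amide whose nitrogen N5 links the acetyl carbon C4 to the saturated carbon C3. C3 is the branch point of the molecule: it holds N5, the oxygen of the aminooxy group and the isopropyl carbon C1, each by a single bond. The oxygen of the aminooxy group is bonded to C3 on one side and to a terminal amino nitrogen on the other. The reacting atoms lie in the chain C4, N5, C3, C1, with C4 and C1 at its two ends. C1-C4 forms, a new carbon-carbon bond between the isopropyl carbon and the carbonyl carbon. C1-C3 breaks and C4-N5 breaks, and the reactant comes apart into two molecules. C3-N5 rises to a double bond. At the saddle point C1, C3, N5 and C4 form a ring of four atoms. One product is the ketone `C[C:4](=O)[CH:1](C)C`, in which C4 now bears C1 in place of N5. The other is the imine `[H]/[N:5]=[CH:3]/ON`, in which N5 now bears a hydrogen and the double bond to C3, and C3 bears a hydrogen and the aminooxy group. Electronic energies in the gas phase, barriers from the minimum at the reactant end of the path; both levels on geometries from B3LYP-D3(BJ)/def2-SVP. From M06-2X/def2-TZVP to ωB97M-V/def2-TZVP this step's barrier goes from 95.3 kcal/mol to 95.2 kcal/mol: by -0.1 kcal/mol. Over 162 steps of the class, computed alike, that change has a median of -0.3 kcal/mol; its middle eight tenths run from -1.4 kcal/mol to +1.0 kcal/mol: this step lies inside that span. The class's median move is small, -0.3 kcal/mol, so it is the allowance that counts; the barrier at ωB97M-V/def2-TZVP of a next step computed alike is estimated by its barrier at M06-2X/def2-TZVP with the class's median added, give or take 1.3 kcal/mol: of the steps counted, eight of ten or more bear that out. If nothing is added, this step's barrier at M06-2X/def2-TZVP is 0.1 kcal/mol off the one at ωB97M-V/def2-TZVP; adding the median gives 95.0 kcal/mol and leaves 0.2 kcal/mol: within the allowance; on this step the median added makes the miss larger, not smaller. This step is itself among the 162 steps counted.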